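`N#Cc1ccc([C:9]#[N+:3][O-:4])cc1.c1cncc([CH:2]=[CH2:7])c1>>N#Cc1ccc([C:9]2=[N:3][O:4][C@H:2](c3cccnc3)[CH2:7]2)cc1`

`C[C:9]#[N+:3][O-:4].c1cncc([CH:2]=[CH2:7])c1>>C[C:9]1=[N:3][O:4][C@H:2](c2cccnc2)[CH2:7]1`

Each of the two reactions drawn here, read from left to right, is a 1,3-dipolar cycloaddition of a nitrile oxide to an alkene.

One change separates the two structures: the group on C9, which is 4-cyanophenyl in the 4-cyanophenyl member and methyl in the methyl member. Note for later: that group sits directly on a reacting atom, and C9 gains a bond in the cycloaddition. In the 4-cyanophenyl member, a benzene ring is joined to C9 and carries a cyano group at its para position. The nitrile oxide in each member has C9 triple-bonded to N3; N3 carries the formal plus charge and is bonded to O4, which carries the formal minus charge. The partner is the same molecule in both members: a pyridine ring with a vinyl group on the carbon next-but-one to the ring nitrogen. In that vinyl group, C2 is the carbon attached to the pyridine ring and C7 is the methylene end. Two bonds form, C9-C7 and O4-C2, and no bond is drawn as broken. C9-N3 drops to a double bond. C7-C2 drops to a single bond. Each product holds a ring of five atoms, running C9, N3, O4, C2, C7 and back to C9. In that ring, C9 bears the varied group, C2 bears the pyridine ring and is drawn as a stereocentre, and C7 is the ring's methylene.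

The level B3LYP-D3(BJ)/def2-SVP and the gas phase apply to every barrier here; gaps of 1.0 kcal/mol or less are left uncalled; both members' barriers are counted from the separated molecules; both kinds of energy rest on the geometries computed at B3LYP-D3(BJ)/def2-SVP, and the harmonic frequencies are computed there too; a free energy here means 298.15 K and an ideal gas at 1 atm for every molecule; two freely moving molecules have become one body at the saddle point, which trades translation and rotation for vibration, and the free energy counts this trade where the electronic energy does not.

The 4-cyanophenyl member's barrier stands at 6.7 kcal/mol and the methyl member's at 8.0 kcal/mol in electronic energy, a gap of 1.3 kcal/mol with the 4-cyanophenyl member as the lower.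

The 4-cyanophenyl member comes to a barrier of 19.3 kcal/mol in free energy, the methyl member to one of 19.9 kcal/mol; the gap, 0.6 kcal/mol, is too close to call.

The change from electronic energy to free energy moves the 4-cyanophenyl member's barrier by +12.6 kcal/mol and the methyl member's by +11.9 kcal/mol: the gap (the methyl member's barrier less the 4-cyanophenyl member's) goes from +1.3 kcal/mol to +0.6 kcal/mol and so moves by 0.7 kcal/mol.

Taking the counted pairs of the class together, 781 pairs of 884 reactions, by size, the median move is 13.0 kcal/mol for a barrier and 0.4 kcal/mol for a gap, and eight gaps of ten move by 0.8 kcal/mol or less; counted over the 445 pairs whose gap is called in electronic energy: the same order in free energy in 367, the other order in none, too close to call in 78; the count takes in this pair too.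

Should a further pair of this class come up, the estimate of the gap in free energy is the gap in electronic energy, to within 0.8 kcal/mol in eight cases of ten; the barriers themselves move at least twice as far: 13.0 kcal/mol in the median against 0.4 kcal/mol; the 0.8 kcal/mol comes from the spread of the gaps' moves and says nothing of the error of the harmonic treatment.

This pair's gap moves by 0.7 kcal/mol, within the allowance of 0.8 kcal/mol; and the order that is called in electronic energy cannot be called in free energy.

How often such an estimate holds was counted on some computed cases of the class; for further cases it may hold less often.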